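How much does the barrier of this step depend on the level of theory?

Let us begin with the bonds. In `CC(=O)[C@:4](C)([CH3:3])[N+:1](C)(C)[O-:9]`, H3-O9 forms, H3-C3 breaks and C4-N1 breaks, so one bond forms and two break, and C3-C4 rises to a double bond. Look at what each atom carries. N1 bears two methyl groups and O9, and it has the formal positive charge, while O9 has the formal negative charge. C4 bears N1, the acetyl group, one methyl group and C3, which is the carbon of a second methyl group. Hydrogen H3 passes from C3 to O9. Two molecules leave the step: `[CH2:3]=[C:4](C)C(C)=O`, with C3 as its methylene end, and `C[N:1](C)[OH:9]`, which now holds the former H3 on O9.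

The saddle point and the minima on both sides were optimised at B3LYP-D3(BJ)/def2-SVP in the gas phase, and every other level here is a single point on those geometries. For the energies, the level is B3LYP-D3(BJ)/def2-SVP in the gas phase and the energies are given in electronic energy, unless something else is named; a barrier is counted from the reactant at its lowest located minimum. Two questions are open. How far apart do the barriers lie from level to level? And does the reaction energy keep its sign?

Take the shifts in turn, starting with the two levels that keep the functional and swap the basis set. For the first of them, going from B3LYP-D3(BJ)/def2-SVP to B3LYP-D3(BJ)/6-31G(d)//B3LYP-D3(BJ)/def2-SVP, in electronic energy in the gas phase, raises the barrier, counted from the reactant at its lowest located minimum, by 3.4 kcal/mol. For the second, going from B3LYP-D3(BJ)/def2-SVP to B3LYP-D3(BJ)/def2-TZVP//B3LYP-D3(BJ)/def2-SVP, in electronic energy in the gas phase, raises the barrier, counted from the reactant at its lowest located minimum, by 1.8 kcal/mol. Next come the two levels that change functional and basis set alike. In one case, going from B3LYP-D3(BJ)/def2-SVP to ωB97M-V/def2-TZVP//B3LYP-D3(BJ)/def2-SVP, in electronic energy in the gas phase, raises the barrier, counted from the reactant at its lowest located minimum, by 12.0 kcal/mol. In the other, going from B3LYP-D3(BJ)/def2-SVP to ωB97X-D/6-311+G(d,p)//B3LYP-D3(BJ)/def2-SVP, in electronic energy in the gas phase, raises the barrier, counted from the reactant at its lowest located minimum, by 9.1 kcal/mol.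

How high is the barrier itself at each level? On the geometries optimised at B3LYP-D3(BJ)/def2-SVP, the saddle point's and those of the minima on both sides, the barrier in electronic energy above the reactant at its lowest located minimum in the gas phase comes to 11.7 kcal/mol at B3LYP-D3(BJ)/def2-SVP, 10.6 kcal/mol at B3LYP/def2-SVP, 15.0 kcal/mol at B3LYP-D3(BJ)/6-31G(d), 13.4 kcal/mol at B3LYP-D3(BJ)/def2-TZVP, 23.7 kcal/mol at ωB97M-V/def2-TZVP and 20.8 kcal/mol at ωB97X-D/6-311+G(d,p).

Now the reaction energies, in the same order of levels. We start from a reaction energy of 3.1 kcal/mol in electronic energy between the separate, relaxed molecules of the two sides at B3LYP-D3(BJ)/def2-SVP in the gas phase. Next comes a reaction energy of -7.2 kcal/mol in electronic energy between the separate, relaxed molecules of the two sides at B3LYP/def2-SVP//B3LYP-D3(BJ)/def2-SVP in the gas phase. The two levels with the swapped basis set give a reaction energy of 5.8 kcal/mol in electronic energy between the separate, relaxed molecules of the two sides at B3LYP-D3(BJ)/6-31G(d)//B3LYP-D3(BJ)/def2-SVP in the gas phase and a reaction energy of -1.4 kcal/mol in electronic energy between the separate, relaxed molecules of the two sides at B3LYP-D3(BJ)/def2-TZVP//B3LYP-D3(BJ)/def2-SVP in the gas phase. The last pair gives a reaction energy of 2.3 kcal/mol in electronic energy between the separate, relaxed molecules of the two sides at ωB97M-V/def2-TZVP//B3LYP-D3(BJ)/def2-SVP in the gas phase and a reaction energy of 2.8 kcal/mol in electronic energy between the separate, relaxed molecules of the two sides at ωB97X-D/6-311+G(d,p)//B3LYP-D3(BJ)/def2-SVP in the gas phase.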